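`C[C:2](=[CH2:7])[CH2:5][S@:9](C)=[N:1]C(=O)c1ccccc1Cl`

Take the structure as drawn, class, and start at the sulfur. S9 carries a methyl group, the methylene carbon C5 and a double bond to N1. N1 bears an ortho-chlorobenzoyl group through its carbonyl carbon. C5 is joined to C2, which carries a methyl group and a double bond to the terminal methylene carbon C7. Here is the whole step: `C[C:2](=[CH2:7])[CH2:5][S@:9](C)=[N:1]C(=O)c1ccccc1Cl>>C[C:2]([CH2:7][N:1](C(=O)c1ccccc1Cl)[S:9]C)=[CH2:5]`. As drawn, from left to right, this step is a [2,3] rearrangement of an allyl sulfilimine to an N-allyl sulfenamide. You can read the changes off the two drawings: C7-N1 forms, C5-S9 breaks, C2-C5 rises to a double bond, and C7-C2 and S9-N1 each drop to a single bond.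

What would you foresee from the drawings alone? The forecaster pictured electrons running from the lone pair on N1 toward C7 and out through C5-S9 onto sulfur. The forecaster reasoned that the ortho-chlorobenzoyl group would delocalize that lone pair and make N1 less nucleophilic. That should raise the barrier somewhat. The forecaster thought that the methyl group on C2 would stabilize the developing allyl-type character at the transition state. The forecaster expected C5-S9 to stretch noticeably before C7-N1 formed to any great extent, because the carbon-sulfur bond should be long and weak. The transition state should lie early and should still resemble the reactant, because the step was expected to run strongly downhill. The forecaster concluded that a single transition state with no intermediate would make this a one-stage process.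

Now walk the path from the reactant end. Keep the ground rules in mind: unless something else is named, barriers are counted from the minimum at the reactant end of the path and given in electronic energy, in the gas phase, at B3LYP-D3(BJ)/def2-SVP. Also, the bond orders are of Wiberg's kind, in the IAO basis. Look at C7-N1 and C5-S9: the point at 1% of the stretch of the path in which the bonds change has an electronic energy at B3LYP-D3(BJ)/def2-SVP in the gas phase of 4.2 kcal/mol above the minimum at the reactant end of the path, with 2.91 Å for C7-N1 (bond order 0.02), 1.95 Å for C5-S9 (0.78).

Where does the transition state lie? 53% of the stretch of the path in which the bonds change lies before the transition state. Take the same two bonds again: the point at 50% of the stretch of the path in which the bonds change has an electronic energy at B3LYP-D3(BJ)/def2-SVP in the gas phase of 12.0 kcal/mol above the minimum at the reactant end of the path, with 2.35 Å for C7-N1 (bond order 0.23), 2.47 Å for C5-S9 (0.37). The point at 50% of that stretch is not the path's end: its energy stands 38.2 kcal/mol above the minimum at the product end of the path. The step comes with a -26.2 kcal/mol reaction energy at B3LYP-D3(BJ)/def2-SVP in the gas phase, in electronic energy, between the minima at the two ends of the path.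

How high is the climb? The calculation gives a barrier of 23.9 kcal/mol at ωB97M-V/def2-TZVP//B3LYP-D3(BJ)/def2-SVP in the gas phase, in electronic energy, above the minimum at the reactant end of the path. Beside it stands a barrier of 12.0 kcal/mol at B3LYP-D3(BJ)/def2-SVP in the gas phase, in electronic energy, above the minimum at the reactant end of the path. The blind forecast of 22.0 kcal/mol for the barrier in electronic energy above the minimum at the reactant end of the path at B3LYP-D3(BJ)/def2-SVP in the gas phase lies 10.0 kcal/mol over the calculated value.

Do C5-S9 and C7-N1 change together, or one after the other? C5-S9 reaches half of its change at 43% of the stretch of the path in which the bonds change, and C7-N1 reaches half of its change at 70% of that stretch. The blind forecast that C5-S9 would change before C7-N1 along the path holds: along the path C5-S9 changes before C7-N1. C5-S9 is further along than C7-N1 at the transition state. On where the saddle point sits, the blind forecast that the transition state would be early does not hold: early or late is judged here by the bond orders: on average the two forming and breaking bonds have come 44% of their way at the transition state (early under 40%, late over 60%), which makes it central; the place on the way, in per cent of the stretch, is a second measure. The blind forecast that the path would run in one stage holds: along the path the bonds change in one stage. A basis as small as def2-SVP describes oxidised sulfur poorly. This step's reaction energy is better taken from ωB97M-V/def2-TZVP, which on the same geometries gives -19.4 kcal/mol.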